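The reactant `C[C:4]1([CH3:9])[O:1][CH:5]1[CH:2]=[C:6]=N` holds a three-membered ring of O1, C4 and C5. C4 bears two methyl groups, one of them C9. C5 bears a hydrogen and the side chain, in which C2 is doubly bonded to C6 and C6 is doubly bonded to a terminal nitrogen.

What does the product `[H]/N=[C:6](/[CH:2]=[CH:5]\[C:4](C)=[O:1])[CH3:9]` ask of these atoms? The methyl carbon C9 now sits on C6, so C9-C6 forms and C9-C4 breaks. The small ring is gone, so C5-O1 breaks. C4 keeps its other methyl group and O1, and C4-O1 rises to a double bond. C5-C2 rises to a double bond, and C6-C2 drops to a single bond. The six atoms C9, C4, O1, C5, C2 and C6 make up the ring of reacting atoms at the saddle point.

How long are the three forming and breaking bonds at the saddle point? The calculation gives lengths of 2.33 Å for C9-C6 and 1.91 Å for C9-C4 and 2.23 Å for C5-O1 at the transition state.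

How much bonding is left in each of them? Here by bond order is meant the Wiberg bond order in the IAO basis, by charge the IAO charge, at B3LYP-D3(BJ)/def2-SVP on the data set's geometries. The calculation gives C5-O1 with a bond order of 0.18 at the transition state, and for the two contacts of the methyl carbon it gives C9-C4 with a bond order of 0.57 and C9-C6 with a bond order of 0.26.

How far has each bond come between reactant and product? According to the calculation, C5-O1 has made 87% of its change in bond order. For the methyl carbon, C9-C4 has made 43% of its change in bond order, and C9-C6 has made 25% of its change in bond order. On the ring bond against the new bond: C5-O1 is further along than C9-C6 at the transition state.

What has become of the three bonds that only change their order? The calculation finds C4-O1 with a bond order of 1.39 at the transition state, C5-C2 with a bond order of 1.65 and C6-C2 with a bond order of 1.22.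

Where does charge sit once the ring bond to oxygen stands as it does? The calculation puts -0.54 e on O1 and -0.03 e on C5.

Does the saddle point look like the reactant or like the product? By the calculation, on average the three forming and breaking bonds stand at 52% of their change in bond order at the transition state, and the transition state is central.

Now the energies can be asked for. In what follows, energies are given in electronic energy at B3LYP-D3/TZVP in the gas phase, unless something else is named, and a barrier is counted from the reactant as the data set optimised it on its own. The energies are the RGD1 data set's own, at B3LYP-D3/TZVP; the set assigned the saddle point to this reaction with a trained classifier and reports no path followed from it at a DFT level; bond orders and charges are ours, at B3LYP-D3(BJ)/def2-SVP on the data set's geometries.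

How high is the climb? The calculation gives a barrier of 58.5 kcal/mol in electronic energy at B3LYP-D3/TZVP in the gas phase (above the reactant as the data set optimised it on its own).

How do the two sides compare? The calculation gives a reaction energy of -30.3 kcal/mol in electronic energy at B3LYP-D3/TZVP in the gas phase (between the molecules of the two sides, each as the data set optimised it on its own).

And the way back? For that the calculation gives a reverse barrier of 88.9 kcal/mol in electronic energy at B3LYP-D3/TZVP in the gas phase (above the product as the data set optimised it on its own).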